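Take the step as drawn: `C[C@@H:8]1[CH:2]=[C:6](C(F)F)[CH2:4][C:1](=O)[O:7]1>>C/[CH:8]=[CH:2]/[C:6](C(F)F)=[CH2:4].O=[C:1]=[O:7]`. What sits on the reacting atoms? The ring as drawn has six atoms: C8, C2, C6, C4, C1 and O7. C8 carries the methyl group and is bonded to the ring oxygen O7. C6 carries the difluoromethyl group, and C2 and C6 share the ring double bond. C4 is a methylene group standing between C6 and the carbonyl carbon C1. Two bonds must break, C4-C1 and C8-O7. C4-C6 rises to a double bond, C2-C8 rises to a double bond, and O7-C1 rises to a double bond, while C6-C2 drops to a single bond. The step drawn here, read from left to right, is a retro-hetero-Diels-Alder loss of carbon dioxide from a 3,6-dihydro-2-pyranone to a diene.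

A sceptic asks of any barrier where its structures come from. The saddle point and the minima on both sides were optimised at B3LYP-D3(BJ)/def2-SVP, and every other level here is a single point on those geometries. That leaves questions open. How high is the barrier at the geometry's own level? What number does a different basis set give on these structures, and what number a different functional? What reaction energy belongs to each level?

One convention has to stand before any energy: barriers are counted from the reactant at its lowest located minimum; unless something else is named they are given in electronic energy, in the gas phase, at B3LYP-D3(BJ)/def2-SVP. For the geometry's own level, the calculation finds a 37.2 kcal/mol barrier in electronic energy above the reactant at its lowest located minimum at B3LYP-D3(BJ)/def2-SVP in the gas phase. Does that number survive a change of basis set? The single point with B3LYP-D3(BJ)/def2-TZVP brings a 34.7 kcal/mol barrier in electronic energy above the reactant at its lowest located minimum at B3LYP-D3(BJ)/def2-TZVP//B3LYP-D3(BJ)/def2-SVP in the gas phase. And what of a change of functional? The single point with PBE0-D3(BJ)/def2-SVP brings a 42.1 kcal/mol barrier in electronic energy above the reactant at its lowest located minimum at PBE0-D3(BJ)/def2-SVP//B3LYP-D3(BJ)/def2-SVP in the gas phase.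

Now the two sides of the reaction, `C[C@@H]1C=C(C(F)F)CC(=O)O1` against `C=C(/C=C/C)C(F)F` and `O=C=O`, in the same order. The geometry's own level has a reaction energy of 3.7 kcal/mol in electronic energy between the separate, relaxed molecules of the two sides at B3LYP-D3(BJ)/def2-SVP in the gas phase. Next stands a reaction energy of -2.3 kcal/mol in electronic energy between the separate, relaxed molecules of the two sides at B3LYP-D3(BJ)/def2-TZVP//B3LYP-D3(BJ)/def2-SVP in the gas phase. The third entry is a reaction energy of 10.6 kcal/mol in electronic energy between the separate, relaxed molecules of the two sides at PBE0-D3(BJ)/def2-SVP//B3LYP-D3(BJ)/def2-SVP in the gas phase.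

How large is each difference in the barrier, and of which sign? Taking the basis set again, set against B3LYP-D3(BJ)/def2-SVP, B3LYP-D3(BJ)/def2-TZVP//B3LYP-D3(BJ)/def2-SVP lowers the barrier, counted from the reactant at its lowest located minimum, by 2.5 kcal/mol, both in electronic energy in the gas phase. Taking the functional again, set against B3LYP-D3(BJ)/def2-SVP, PBE0-D3(BJ)/def2-SVP//B3LYP-D3(BJ)/def2-SVP raises the barrier, counted from the reactant at its lowest located minimum, by 4.9 kcal/mol, both in electronic energy in the gas phase. Outside that comparison, ωB97M-V/def2-TZVP gives this step a reaction energy of +3.7 kcal/mol on the same geometries. Whether the step is uphill or downhill therefore depends on the level. ωB97M-V/def2-TZVP also gives this step a barrier of 43.3 kcal/mol.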